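`CC(=O)c1ccc([C:1](=[O:4])[CH2:8][C:3](=[O:2])[O-:9])cc1`

Good morning, everyone. Today's case has one bond drawn as breaking, C3-C8, and no bond drawn as newly made between atoms that were apart. Take a look at the reaction with its labelled atoms: `CC(=O)c1ccc([C:1](=[O:4])[CH2:8][C:3](=[O:2])[O-:9])cc1>>CC(=O)c1ccc([C:1]([O-:4])=[CH2:8])cc1.[C:3](=[O:2])=[O:9]`. As drawn, from left to right, this step is a loss of carbon dioxide from a beta-keto carboxylate.

What sits on each side of C3-C8? C3 carries O2 and O9, the carboxylate group, and you will find the negative charge drawn on O9. C8 is a methylene carbon, and its other carbon neighbour is C1, the carbonyl carbon that holds O4 and is joined to the six-membered ring. Opposite C1 on that ring stands an acetyl group, drawn alike on both sides of the arrow.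

Now read the right-hand side. What do you find there? Two species, where the left-hand side has one. C3 goes off with O2 and O9 as carbon dioxide, and O9-C3 rises to a double bond. In the other species, C8-C1 rises to a double bond and C1-O4 drops to a single bond. The negative charge is now drawn on O4, so the overall charge stays at minus one.

Now walk along the path with me, from the reactant end towards the product end. Keep in mind how to read what comes: unless the sentence names something else, read every energy as electronic energy at B3LYP-D3(BJ)/ma-def2-SVP (with p functions on hydrogen) in a conductor-like polarizable continuum model of water and every barrier as measured from the minimum at the reactant end of the path; the geometries were optimised in that medium too. The bond orders are of Wiberg's kind, in the IAO basis. Along the path the bonds change in one stage.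

From now on, your eye belongs on C3-C8. At what point of the path is it half changed? C3-C8 is half changed at 46% of the stretch of the path in which the bonds change. And how long is C3-C8 at the next point where we stop? The point at 50% of the stretch of the path in which the bonds change has an electronic energy at B3LYP-D3(BJ)/ma-def2-SVP (with p functions on hydrogen) in a conductor-like polarizable continuum model of water of 19.8 kcal/mol above the minimum at the reactant end of the path, with 2.18 Å for C3-C8 (bond order 0.41).

Where does the transition state lie? The transition state is reached at 76% of the stretch of the path in which the bonds change. How high is it? The climb comes out as a 22.9 kcal/mol barrier at B3LYP-D3(BJ)/ma-def2-SVP (with p functions on hydrogen) in a conductor-like polarizable continuum model of water, in electronic energy, above the minimum at the reactant end of the path. Beside it stands a 23.0 kcal/mol barrier at ωB97M-V/def2-TZVP//B3LYP-D3(BJ)/ma-def2-SVP (with p functions on hydrogen) in a conductor-like polarizable continuum model of water, in electronic energy, above the minimum at the reactant end of the path. How far has the bond change come at that saddle point? Judged by how far the bond change has come at the transition state, 83% (under 40% early, over 60% late), the transition state is late; the per cent of the stretch says where it lies on the way, which is another measure.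

Stay with C3-C8 for one more stop: how long is it there, and what bond order does it keep? The point at 98% of the stretch of the path in which the bonds change has an electronic energy at B3LYP-D3(BJ)/ma-def2-SVP (with p functions on hydrogen) in a conductor-like polarizable continuum model of water of 22.1 kcal/mol above the minimum at the reactant end of the path, with 2.73 Å for C3-C8 (bond order 0.06). The step as drawn comes out with a 20.8 kcal/mol reaction energy at B3LYP-D3(BJ)/ma-def2-SVP (with p functions on hydrogen) in a conductor-like polarizable continuum model of water, in electronic energy, between the minima at the two ends of the path.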